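`CS(=O)(=O)[N:6]=[N+:4]=[N-:8].C/[CH:3]=[CH:7]/C`

Five atoms make up the ring in which the bonds change: N6, N4, N8, C7 and C3. I write the step down before anything else: `CS(=O)(=O)[N:6]=[N+:4]=[N-:8].C/[CH:3]=[CH:7]/C>>CS(=O)(=O)[N:6]1[N:4]=[N:8][C@@H:7](C)[C@@H:3]1C`. As drawn, from left to right, this step is a 1,3-dipolar cycloaddition of an azide to an alkene. Partner A is `CS(=O)(=O)[N:6]=[N+:4]=[N-:8]`, which bears N4, N6 and N8, and partner B is `C/[CH:3]=[CH:7]/C`, which bears C3 and C7.

I read the drawing bond by bond. N6-C3 forms. N8-C7 forms. These are the two new bonds, and they close the ring. C3-C7 drops to a single bond. N6-N4 drops to a single bond as well. N4-N8 is drawn double on each side of the arrow.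

Next, the groups. N6 carries the methylsulfonyl group, and N8 carries no group at all. C3 and C7 each carry one methyl group and one hydrogen. So the two nitrogen ends of partner A differ, while the two carbon ends of partner B look alike.

That leaves me with questions. How long are the new contacts at the saddle point? How far has each bond moved? Which partner gives electrons? What does the bending cost? How high is the climb, and where does the step end?

I start with the contacts. The calculation finds lengths of 2.24 Å for N6-C3 and 2.13 Å for N8-C7 at the transition state. I set them beside the finished ring, with an N6-C3 distance of 1.48 Å at the product end of the path and an N8-C7 distance of 1.49 Å.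

A distance is one measure. I want bond orders too, and I fix the definition now. By bond order is meant the Wiberg bond order in the IAO basis, by charge the IAO charge, at B3LYP-D3(BJ)/def2-SVP. The two new bonds stand at a bond order of 0.27 for N6-C3 at the transition state and a bond order of 0.36 for N8-C7. The other three ring bonds carry a bond order of 1.34 for N6-N4, a bond order of 1.52 for C3-C7 and a bond order of 2.12 for N4-N8.

Now the progress. N6-C3 has made 28% of its change in bond order, and N8-C7 has made 37% of its change in bond order. On average the two forming bonds stand at 33% of their change in bond order. Where does that put the saddle point? The transition state is early. Does the path pause anywhere? The path runs in one stage.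

On to the electrons. I ask which way they move. Partner B has given up 0.18 e of charge at the transition state, and partner A has taken up 0.18 e of charge at the transition state. Which pairing of frontier orbitals lies closer? Here the gap from the HOMO of partner B to the LUMO of partner A at B3LYP-D3(BJ)/def2-SVP, 4.5 eV, is smaller than the gap from the HOMO of partner A to the LUMO of partner B at B3LYP-D3(BJ)/def2-SVP, 8.9 eV.

Time for energies. What follows is free energy (low modes after Grimme, 1 M) at PBE0-D3(BJ)/def2-SVP on geometries from B3LYP-D3(BJ)/def2-SVP in the gas phase, with each barrier counted from the separated molecules, wherever nothing else is named. What does it cost to bend each partner, and what do the bent partners win back? The 26.0 kcal/mol of electronic energy to distort partner A, the 7.3 kcal/mol of electronic energy to distort partner B and the electronic interaction energy of -21.8 kcal/mol between them add up to the barrier of 11.5 kcal/mol in electronic energy above the separated molecules at B3LYP-D3(BJ)/def2-SVP in the gas phase.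

Now the number I came for. The step faces a barrier of 24.1 kcal/mol in free energy (low modes after Grimme, 1 M) above the separated molecules at PBE0-D3(BJ)/def2-SVP//B3LYP-D3(BJ)/def2-SVP in the gas phase. One question remains: where does it end? The step closes with a reaction energy that comes to -21.4 kcal/mol in free energy (low modes after Grimme, 1 M) between the separate, relaxed molecules of the two sides at PBE0-D3(BJ)/def2-SVP//B3LYP-D3(BJ)/def2-SVP in the gas phase. With the geometries unchanged, a better level, ωB97M-V/def2-TZVP, gives this step an electronic barrier of 18.6 kcal/mol and a reaction energy of -16.6 kcal/mol in free energy.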